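I look at the pair the way the forecaster did: `O=[N+]([O-])c1cccc(-c2ccc[c:5]([N:9]=[N+:3]=[N-:6])[n:2]2)c1>>O=[N+]([O-])c1cccc(-c2ccc[c:5]3[n:9][n:3][n:6][n:2]23)c1`. The forecaster reasoned that the ring nitrogen N2 would be the nucleophile. Its lone pair should reach for the azide end at N6.

I check that against the drawing. N2 sits in a six-membered ring, bonded to C5. The azide hangs on C5 through N9. It runs from N9 through N3 to N6. The aryl ring sits on the other carbon beside N2. Its nitro group stands meta to that link. One new bond, N2-N6, forms. Nothing breaks. The product carries a new five-membered ring, fused to the six-membered one. I commit to that reading.

The step drawn here, read from left to right, is an azide-tetrazole ring closure.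

Now the forecast, one step at a time. The forecaster reasoned that the barrier would depend mostly on how nucleophilic N2 is. The forecaster thought the nitro group would draw density away and leave the N2 lone pair less available. That should push the barrier up somewhat. The forecaster reasoned that the push would stay small because a twisted biaryl bond would insulate the nitro group. The forecaster judged the azide end a poor acceptor. That should leave a real intrinsic cost in the closure.

Next, the shape of the top of the path. The forecaster expected the product to be the more stable side. It reasoned that the motion would be mainly a bending of the azide toward N2. It concluded that the transition state would be early. The forecaster expected the forming N2-N6 distance to stay well above a normal nitrogen-nitrogen single bond and inside van der Waals contact. The forecaster guessed a figure for the barrier and a figure for that distance.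

Now I turn to the calculation. How high is the climb? Energies are given in electronic energy at ωB97M-V/def2-TZVP//B3LYP-D3(BJ)/def2-SVP in the gas phase, unless something else is named, and a barrier is counted from the reactant at its lowest located minimum. The calculation gives a barrier in electronic energy above the reactant at its lowest located minimum at ωB97M-V/def2-TZVP//B3LYP-D3(BJ)/def2-SVP in the gas phase that comes to 20.5 kcal/mol. The blind forecast of 22.0 kcal/mol for the barrier in electronic energy above the reactant at its lowest located minimum at ωB97M-V/def2-TZVP//B3LYP-D3(BJ)/def2-SVP in the gas phase was 1.5 kcal/mol too high, which counts as a hit.

I pin down the saddle point. It has a single imaginary frequency of 295i cm-1. The path has a single stage. Between the two ends of the step I find a reaction energy in electronic energy between the separate, relaxed molecules of the two sides at ωB97M-V/def2-TZVP//B3LYP-D3(BJ)/def2-SVP in the gas phase that comes to -1.7 kcal/mol.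

How far apart are the two nitrogens at the top? The optimised structure has N2-N6 at 1.95 Å at the transition state. The forecast of 2.00 Å for N2-N6 was 0.05 Å too long, which counts as a hit. The closed ring has N2-N6 at 1.36 Å at the product end of the path.

Now the electrons. The charges are IAO charges and the bond orders are of Wiberg's kind, in the IAO basis, at B3LYP-D3(BJ)/def2-SVP. N2 carries -0.33 e on N2 at the reactant end of the path and -0.18 e on N2 at the transition state. N6 carries -0.13 e on N6 at the reactant end of the path and -0.09 e on N6 at the transition state.

How far have the bonds come at the top? I take the three in turn and find an N2-N6 bond order of 0.48, a C5-N9 bond order of 1.19 and an N3-N6 bond order of 2.05. N2-N6 has made 40% of its change in bond order. The blind forecast that the transition state would be early holds: this is an early transition state.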